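`F[C:2]([CH:5]=[CH2:9])=[CH2:4].CO/[CH:7]=[CH:3]/[N+](=O)[O-]>>CO[C@H:7]1[CH2:9][CH:5]=[C:2](F)[CH2:4][C@@H:3]1[N+](=O)[O-]`

`C[C:2]([CH:5]=[CH2:9])=[CH2:4].CO/[CH:7]=[CH:3]/[N+](=O)[O-]>>CO[C@@H:7]1[CH2:9][CH:5]=[C:2](C)[CH2:4][C@H:3]1[N+](=O)[O-]`

As drawn, from left to right, either reaction is a Diels-Alder reaction.

What stays the same in both: the partner, an alkene with carbons C7 and C3, a methoxy group on C7 and a nitro group on C3, the two groups trans across the double bond. The other molecule in each reaction is a four-carbon diene, the chain C4, C2, C5, C9, with double bonds at C2-C4 and C5-C9. The atom labels and the bond changes are shared by the fluoro member and the methyl member. Two bonds form: C9-C7 and C4-C3. No bond breaks outright. C7-C3 drops to a single bond, C2-C4 drops to a single bond, C9-C5 drops to a single bond, and C5-C2 rises to a double bond. The one thing changed is the group on C2: a fluorine atom in the fluoro member, a methyl group in the methyl member. C2 is an inner carbon of the diene and takes on no new partner itself; its neighbour C4 is one end of C4-C3. Each product is a cyclohexene, ring order C7, C9, C5, C2, C4, C3, with the ring double bond at C5-C2. Methoxy ends up on C7, nitro on C3, and the varied group on C2.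

Both members' barriers are counted from the separated molecules; which barrier is the lower is said only for gaps over 1.0 kcal/mol; both kinds of energy rest on the geometries computed at B3LYP-D3(BJ)/def2-SVP, and the harmonic frequencies are computed there too; the level and the medium stay the same throughout: B3LYP-D3(BJ)/def2-SVP, in the gas phase; for the free energies every molecule counts as an ideal gas at 1 atm and 298.15 K; two freely moving molecules have become one body at the saddle point, which trades translation and rotation for vibration, and the free energy counts this trade where the electronic energy does not. The members are compared by their endo transition states, and the exo ones are left out.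

For the fluoro member the barrier in electronic energy is 18.7 kcal/mol, for the methyl member it is 15.4 kcal/mol; between the two lies a gap of 3.3 kcal/mol, the methyl member being the lower.

The barriers in free energy are 33.7 kcal/mol for the fluoro member and 30.0 kcal/mol for the methyl member; between the two lies a gap of 3.7 kcal/mol, the methyl member being the lower.

The barriers move by +15.0 kcal/mol for the fluoro member and by +14.6 kcal/mol for the methyl member between electronic energy and free energy; the gap, the methyl member's barrier less the fluoro member's, goes from -3.3 kcal/mol to -3.7 kcal/mol: a move of 0.4 kcal/mol.

Over 3,505 counted pairs, made of 3,749 reactions of this class, by size, the median move is 15.0 kcal/mol for a barrier and 0.3 kcal/mol for a gap, and eight gaps of ten move by 0.7 kcal/mol or less; the order that is called in electronic energy, in 2,051 pairs, stands in free energy in 1,832, is turned round in 1 and is too close to call in 218; the count takes in this pair too.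

With a further pair of the class in view, the gap in free energy is usually found within 0.7 kcal/mol of the gap in electronic energy; against a gap's 0.3 kcal/mol, a barrier's own median move is 15.0 kcal/mol: twice as much or more; these numbers leave aside how near the harmonic treatment comes to the truth.

With 0.4 kcal/mol, the move of this pair's gap lies within the allowance of 0.7 kcal/mol; the pair's order holds: the methyl member has the lower barrier in electronic energy and in free energy.

How often such an estimate holds was counted on some computed cases of the class; for further cases it may hold less often.

Outside that comparison, on the same geometries, the more reliable ωB97M-V/def2-TZVP gives electronic barriers of 25.7 kcal/mol for the fluoro member and 22.9 kcal/mol for the methyl member.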